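`CC(=O)[N-:1][N+:6](C)=[CH2:9].C/[CH:2]=[CH:5]\OC(F)(F)F`

Two new bonds have to be made, one at C9 and one at N1, and C9-N6 and C5-C2 each drop to a single bond. The dipole `CC(=O)[N-:1][N+:6](C)=[CH2:9]` carries an acetyl group on N1 and a methyl group on its middle atom N6, and it ends in the methylene carbon C9. Its partner `C/[CH:2]=[CH:5]\OC(F)(F)F` is an alkene with a methyl group on C2 and a trifluoromethoxy group on C5. The product is a five-membered ring with two adjacent nitrogen atoms. Each end of the alkene can meet either end of the dipole. One pairing is drawn as `CC(=O)[N-:1][N+:6](C)=[CH2:9].C/[CH:2]=[CH:5]\OC(F)(F)F>>CC(=O)[N:1]1[N:6](C)[CH2:9][C@@H:5](OC(F)(F)F)[C@H:2]1C`. There C9-C5 and N1-C2 form, and the methyl-bearing carbon C2 comes to stand at nitrogen. In the other pairing C9-C2 and N1-C5 form, and C2 comes to stand at carbon, namely C9. Each pairing has an endo and an exo form, named with methyl as the reference group. Four paths result: endo methyl-bearing carbon at nitrogen, exo methyl-bearing carbon at nitrogen, exo methyl-bearing carbon at carbon, and endo methyl-bearing carbon at carbon. How far have the two new bonds come at each transition state? How high is each barrier? Does the pairing make a difference, does the endo or exo form, and does any one of the four stand clear of the others?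

Progress along a new bond is taken from its change in bond order, and bond orders are Wiberg bond orders in the IAO basis, at B3LYP-D3(BJ)/def2-SVP. Take the endo form of the pairing at nitrogen. Its saddle point has C9-C5 at 2.11 Å and N1-C2 at 2.38 Å at the transition state of the endo methyl-bearing carbon at nitrogen path. In bond order, C9-C5 stands at 42% of its change in bond order, and N1-C2 stands at 27% of its change in bond order. Energies now enter, and energies are given in electronic energy at ωB97M-V/def2-TZVP//B3LYP-D3(BJ)/def2-SVP in the gas phase and a barrier is counted from the separated molecules, unless something else is named. The calculation comes to a 12.3 kcal/mol barrier in electronic energy above the separated molecules at ωB97M-V/def2-TZVP//B3LYP-D3(BJ)/def2-SVP in the gas phase on the endo methyl-bearing carbon at nitrogen path. The exo form of this pairing makes the same two bonds. Its optimised transition state has C9-C5 at 2.17 Å and N1-C2 at 2.31 Å at the transition state of the exo methyl-bearing carbon at nitrogen path. In bond order, C9-C5 stands at 37% of its change in bond order, and N1-C2 stands at 29% of its change in bond order. This geometry has a 13.5 kcal/mol barrier in electronic energy above the separated molecules at ωB97M-V/def2-TZVP//B3LYP-D3(BJ)/def2-SVP in the gas phase on the exo methyl-bearing carbon at nitrogen path.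

In the other pairing, C9-C2 and N1-C5 are the bonds to watch. The exo form shows C9-C2 at 2.07 Å and N1-C5 at 2.42 Å at the transition state of the exo methyl-bearing carbon at carbon path. In bond order, C9-C2 stands at 45% of its change in bond order, and N1-C5 stands at 24% of its change in bond order. This saddle point comes with a 12.5 kcal/mol barrier in electronic energy above the separated molecules at ωB97M-V/def2-TZVP//B3LYP-D3(BJ)/def2-SVP in the gas phase on the exo methyl-bearing carbon at carbon path. The endo form shows C9-C2 at 2.13 Å and N1-C5 at 2.34 Å at the transition state of the endo methyl-bearing carbon at carbon path. In bond order, C9-C2 stands at 42% of its change in bond order, and N1-C5 stands at 25% of its change in bond order. This saddle point comes with a 12.9 kcal/mol barrier in electronic energy above the separated molecules at ωB97M-V/def2-TZVP//B3LYP-D3(BJ)/def2-SVP in the gas phase on the endo methyl-bearing carbon at carbon path.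

How do the four barriers stand against each other? The barrier in electronic energy above the separated molecules at ωB97M-V/def2-TZVP//B3LYP-D3(BJ)/def2-SVP in the gas phase of the exo methyl-bearing carbon at carbon path and that of the endo methyl-bearing carbon at nitrogen path lie 0.2 kcal/mol apart, which counts as about the same. In the calculation, the endo methyl-bearing carbon at nitrogen path and the exo methyl-bearing carbon at carbon path lie too close to name a winner. The series as a whole shows a range of 1.2 kcal/mol between the lowest and the highest value of the barrier in electronic energy above the separated molecules at ωB97M-V/def2-TZVP//B3LYP-D3(BJ)/def2-SVP in the gas phase in the series. What separates the two forms of the pairing at nitrogen? Here the barrier in electronic energy above the separated molecules at ωB97M-V/def2-TZVP//B3LYP-D3(BJ)/def2-SVP in the gas phase on the endo methyl-bearing carbon at nitrogen path, 12.3 kcal/mol, is lower than that on the exo methyl-bearing carbon at nitrogen path, 13.5 kcal/mol. Setting the two endo forms side by side, the barrier in electronic energy above the separated molecules at ωB97M-V/def2-TZVP//B3LYP-D3(BJ)/def2-SVP in the gas phase on the endo methyl-bearing carbon at carbon path, 12.9 kcal/mol, and that on the endo methyl-bearing carbon at nitrogen path, 12.3 kcal/mol, are about the same. Where on the path do the four saddle points stand? Computed from the bond orders, the transition state is early in all four paths. Which new bond has come further in the pairing at carbon? C9-C2 is further along than N1-C5 at the transition state of the exo methyl-bearing carbon at carbon path, and at the transition state of the endo methyl-bearing carbon at carbon path, N1-C5 is less advanced than C9-C2. The remaining question concerns the four products, `CC(=O)N1[C@H](C)[C@H](OC(F)(F)F)CN1C`, `CC(=O)N1[C@@H](C)[C@@H](OC(F)(F)F)CN1C`, `CC(=O)N1[C@@H](OC(F)(F)F)[C@@H](C)CN1C` and `CC(=O)N1[C@H](OC(F)(F)F)[C@H](C)CN1C`, named here in the order of the paths above. Within each pairing the endo and exo products are drawn as mirror images, but the hand shown is arbitrary, since each path gives both enantiomers. In rising order of the reaction energy in electronic energy between the separate, relaxed molecules of the two sides at ωB97M-V/def2-TZVP//B3LYP-D3(BJ)/def2-SVP in the gas phase: the endo methyl-bearing carbon at carbon path, -51.9 kcal/mol, and the exo methyl-bearing carbon at carbon path, -51.9 kcal/mol, about the same; the endo methyl-bearing carbon at nitrogen path, -46.8 kcal/mol, and the exo methyl-bearing carbon at nitrogen path, -46.8 kcal/mol, about the same.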